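The hydrogen member: `Br[C:4]([CH:5]=[C:10]=[O:1])=[O:3].[CH2:2]=[O:7]>>Br[C:4]1=[CH:5][C:10](=[O:1])[O:7][CH2:2][O:3]1`

The trifluoromethyl member: `Br[C:4]([CH:5]=[C:10]=[O:1])=[O:3].FC(F)(F)[CH:2]=[O:7]>>FC(F)(F)[C@H:2]1[O:3][C:4](Br)=[CH:5][C:10](=[O:1])[O:7]1`

Each of the two reactions drawn here, read from left to right, is a [4+2] cycloaddition of an alpha-oxoketene with a carbonyl compound to a 1,3-dioxin-4-one.

The same ketene partner enters the hydrogen member and the trifluoromethyl member. In it, C4 carries bromine and a double bond to O3, and C5 joins C4 to the ketene carbon C10, which holds O1. The second partner is an aldehyde, with C2 doubly bonded to O7: formaldehyde in the hydrogen member, trifluoroacetaldehyde in the trifluoromethyl member. In both members two bonds form, O3-C2 and C10-O7, and no pair of atoms joined in the reactants is parted in the drawing. C4-C5 rises to a double bond. O3-C4 drops to a single bond, C5-C10 drops to a single bond, and C2-O7 drops to a single bond. The one change between the members stands directly on C2, an atom of the new bond O3-C2: a hydrogen in the hydrogen member, a trifluoromethyl group in the trifluoromethyl member, with one further hydrogen on C2 in each. Each product is a six-membered ring with bromine on one ring carbon and a carbonyl oxygen on another. The ring runs through C4, C5, C10, O7, C2 and O3. In the trifluoromethyl member's product, C2 is drawn as a stereocentre of one configuration.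

No structure is optimised anew for either level: the geometries are those of B3LYP-D3(BJ)/def2-SVP; the barriers are told in electronic energy, in the gas phase; both members' barriers are counted from the separated molecules; gaps of 1.0 kcal/mol or less are left uncalled.

At M06-2X/def2-TZVP the calculation gives 6.1 kcal/mol for the hydrogen member and 7.7 kcal/mol for the trifluoromethyl member; the gap is 1.6 kcal/mol, and the lower barrier is the hydrogen member's.

The hydrogen member's barrier stands at 5.3 kcal/mol and the trifluoromethyl member's at 6.8 kcal/mol at ωB97M-V/def2-TZVP: the two lie 1.5 kcal/mol apart, and the hydrogen member has the lower barrier.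

The hydrogen member's barrier moves by -0.8 kcal/mol from M06-2X/def2-TZVP to ωB97M-V/def2-TZVP, the trifluoromethyl member's by -0.9 kcal/mol; the gap between the two, counted as the trifluoromethyl member's barrier less the hydrogen member's, changes from +1.6 kcal/mol to +1.5 kcal/mol, by 0.1 kcal/mol.

With 628 pairs of 377 reactions of this class counted, by size, the median move is 1.3 kcal/mol for a barrier and 0.3 kcal/mol for a gap, and eight gaps of ten move by 0.6 kcal/mol or less; 302 of the pairs have a gap that is called at M06-2X/def2-TZVP: at ωB97M-V/def2-TZVP the order is kept in 245 of these, turned round in none and too close to call in 57; this pair is one of those counted.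

With a further pair of the class in view, the gap at ωB97M-V/def2-TZVP is usually found within 0.6 kcal/mol of the gap at M06-2X/def2-TZVP; the barriers themselves move at least twice as far: 1.3 kcal/mol in the median against 0.3 kcal/mol; these numbers leave aside how near either level comes to the truth.

This pair's own move of the gap, 0.1 kcal/mol, lies within the 0.6 kcal/mol of eight in ten; and the order stands: the lower barrier is the hydrogen member's at M06-2X/def2-TZVP and at ωB97M-V/def2-TZVP.

How often such an estimate holds was counted on some computed cases of the class; for further cases it may hold less often.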